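Student: Which bonds change in this step, and between which atoms?

Tutor: Start with the groups at the reacting atoms in `O=c1o[cH:6][cH:5][cH:3][c:9]1C(F)(F)F.c1ccc([C:8]#[CH:7])nc1>>O=C1O[C@@H:6]2[CH:5]=[CH:3][C@@:9]1(C(F)(F)F)[C:8](c1ccccn1)=[CH:7]2`. The trifluoromethyl group sits on C9, and C9 is bonded to the carbonyl carbon of the six-membered ring of the pyrone. C6 carries a hydrogen and is bonded to the ring oxygen. Between these two atoms lie C3 and C5, each with one hydrogen. On the alkyne, C8 carries a pyridine ring, joined through the ring carbon next to the nitrogen, and C7 carries a hydrogen.

As drawn, from left to right, this step is a Diels-Alder reaction of a 2-pyrone with an alkyne.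

Two bonds form: C9-C8 joins the carbon bearing the trifluoromethyl group to the carbon bearing the pyridine ring, and C6-C7 joins the carbon on the ring oxygen to the terminal carbon of the alkyne. Within the pyrone, C9-C3 drops to a single bond, C5-C6 drops to a single bond, and C3-C5 rises to a double bond. The triple bond C8-C7 of the alkyne is a double bond in the product `O=C1O[C@@H:6]2[CH:5]=[CH:3][C@@:9]1(C(F)(F)F)[C:8](c1ccccn1)=[CH:7]2`. In that product, three bridges of two atoms each link C9 and C6: C3 with C5, C8 with C7, and the carbonyl carbon with the ring oxygen. C9 has four carbon neighbours, one of them the carbon of the trifluoromethyl group, and C6 has the ring oxygen, a hydrogen, C5 and C7 as its neighbours.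

Nothing was optimised in a solvent model: the gas-phase geometries are kept, and the energy in such a model is computed on them as they are; the level is B3LYP-D3(BJ)/def2-SVP throughout, and the kind of energy is electronic; each barrier stands above the separated molecules. In the gas phase this step's barrier is 14.2 kcal/mol; in a conductor-like polarizable continuum model of toluene it is 15.1 kcal/mol; the shift with the change of medium is +0.9 kcal/mol. With 389 steps of this class counted, the median of the shifts is +0.7 kcal/mol, and +0.3 kcal/mol to +1.2 kcal/mol is the span of eight in ten; this step belongs to those counted and lies within that span. As for a further step of this class, to get the barrier in the conductor-like model of toluene, add 0.7 kcal/mol to the one in the gas phase, plus or minus 0.5 kcal/mol, the span's greatest distance from the median; the margin speaks of the shift alone and leaves open whether the continuum model is right; the margin of this class is larger than half of its median shift (0.5 kcal/mol against 0.7 kcal/mol): in eight of ten counted steps the barrier shifts the same way, by +0.3 kcal/mol at one end and +1.2 kcal/mol at the other. With this step's own numbers the rule reads 14.2 kcal/mol plus 0.7 kcal/mol, or 14.9 kcal/mol; the calculation in the conductor-like model of toluene gives 15.1 kcal/mol; the two lie 0.2 kcal/mol apart, inside the margin; with nothing added the gap would be 0.9 kcal/mol. With the geometries unchanged, a better level, ωB97M-V/def2-TZVP, gives this step a gas-phase barrier of 22.7 kcal/mol.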